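In `C[c:4]1[c:6](N)[n:9]o[c:7]1N>>C[C:4]1=[C:6](N)[N:9]2O[C:7]21N`, C4 carries a methyl group, C6 and C7 each carry an amino group, and N9 is bonded to the ring oxygen, which is also bonded to C7.

What changes in this step is this: a carbon-nitrogen bond forms, an aromatic carbon-carbon bond becomes a double bond, an aromatic carbon-carbon bond becomes a single bond, an aromatic carbon-nitrogen bond becomes a single bond, an aromatic carbon-oxygen bond becomes a single bond and an aromatic nitrogen-oxygen bond becomes a single bond; the class of this step holds steps that start from one molecule, taken from two public data sets and computed anew, that share one pattern of such changes with it. Membership goes by the changing bonds and by which of them share an atom, not by what else the molecule bears; the largest member has 10 non-hydrogen atoms.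

What is the reactant? It is a five-membered aromatic ring of three carbons, one nitrogen and one oxygen. Its two amino groups stand on the two carbons flanking the carbon that bears the methyl group.

Which atoms does the new bond join? C7 and N9 stand on either side of the ring oxygen, and C7-N9 forms between them.

What becomes of the other labelled ring bonds? C4-C7 drops to a single bond, C4-C6 rises to a double bond, and C6-N9 drops to a single bond.

What is new in the product? A three-membered ring of carbon, nitrogen and oxygen shares one bond with a four-membered ring of three carbons and one nitrogen. That shared bond is C7-N9. C7 now bears four single bonds: to its amino group, the oxygen, N9 and C4. N9 now bears three single bonds: to C6, C7 and the oxygen. C6 bears its amino group on a carbon of the new double bond, and C4 bears the methyl group on the other.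

In this class one molecule passes through the saddle point; its barriers here are measured from the minimum at the reactant end of the path, at B3LYP-D3(BJ)/def2-SVP, on that level's own geometries and harmonic frequencies, the gas ideal at 1 atm, 298.15 K. Zero-point energy, thermal enthalpy and entropy all change on the way up; the first two changes, and minus the temperature times the third, make the electronic barrier a free energy of activation. The electronic barrier of this step, 74.7 kcal/mol, becomes 72.0 kcal/mol in free energy: the correction amounts to -2.7 kcal/mol. By itself the entropy term is -0.3 kcal/mol: on one molecule's way to the saddle point, translation and nearly all rotation stay as they were.

Over 32 counted steps of the class: a median correction of -3.5 kcal/mol, -4.0 kcal/mol to -2.4 kcal/mol for four in five; this step's correction lies inside that range. The rule to carry over: electronic barrier less 3.5 kcal/mol gives the barrier in free energy, within 1.1 kcal/mol for at least four in five counted steps. Applied here the rule yields 71.2 kcal/mol, the calculation 72.0 kcal/mol; that leaves 0.8 kcal/mol, which is inside the margin.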